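`CC(C)(C)OC(=O)NN([CH2:8][C:2]1([CH2:6][CH2:3][CH2:7][CH2:4][CH2:5]1)[CH3:1])c1c(Br)cnc(n1)C#N`

I begin with the rings: a pyrimidine and a cyclohexane, joined by a short chain through a nitrogen and the methylene C8.

`CC(C)(C)OC(=O)NN([CH2:8][C:2]1([CH2:6][CH2:3][CH2:7][CH2:4][CH2:5]1)[CH3:1])c1c(Br)cnc(n1)C#N`

The pyrimidine carries a bromine and a cyano group. The nitrogen on the pyrimidine also bonds a further nitrogen, and that one holds a tert-butyl carbamate. I look for what can fold here. No bond forms or breaks: this is a cyclohexane ring moving out of its chair. The ring is C2-C5-C4-C7-C3-C6. C2 is the corner to watch: it has no hydrogen, and it bears the methyl C1 and the methylene C8. OrbMol v2 (a neural network potential) supplied energies and geometries. I ask myself some questions. Which group stands where on C2? What shape does the ring reach? How deep is its puckering along the way? What is the barrier?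

In the chair, C1 on C2 is axial and C8 on C2 is equatorial. The path starts from this chair, which need not be the lower one. A chair stands at the start and a twist-boat at the end. The potential was built to copy ωB97M-V with def2-TZVPD. In the chair the ring's puckering amplitude is 0.56 Å, at the transition state 0.57 Å, in the twist-boat 0.78 Å. I turn to the energies now. The zero is the starting minimum, with gas-phase electronic energy. The path crosses a saddle point 11.0 kcal/mol above the start. The path started from one starting conformer. Counted from the start, the final form is 4.5 kcal/mol higher. I note 6.5 kcal/mol for the reverse step. Other ways out of this chair, and the other chair, were not computed.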